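Start with what hangs on the reacting atoms in `Fc1ccc([C:3]#[N+:6][O-:5])cc1.COC(=O)[C:9]#[C:2]C(F)(F)F>>COC(=O)[c:9]1[c:3](-c2ccc(F)cc2)[n:6][o:5][c:2]1C(F)(F)F`. The step drawn here, read from left to right, is a 1,3-dipolar cycloaddition of a nitrile oxide to an alkyne.

The nitrile oxide `[O-:5][N+:6]#[C:3]c1ccc(F)cc1` is a chain of three atoms, C3, N6 and O5. C3 carries a benzene ring with a fluorine in the para position, N6 carries the formal plus charge and O5 the formal minus charge. C3 is triple-bonded to N6, and O5 is the end atom of the chain, bonded to N6 alone. The alkyne `COC(=O)[C:9]#[C:2]C(F)(F)F` has two different ends. C9 bears a methyl ester group, joined through its carbonyl carbon, and C2 bears a trifluoromethyl group. Neither alkyne carbon has a hydrogen.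

Two bonds form: C3-C9 and O5-C2. That pairing puts the carbon with the fluorinated benzene ring next to the carbon with the ester, and the oxygen on the carbon with the trifluoromethyl group. C3-N6 drops to a double bond, and C9-C2 drops to a double bond. In the product `COC(=O)[c:9]1[c:3](-c2ccc(F)cc2)[n:6][o:5][c:2]1C(F)(F)F` C2, C9, C3, N6 and O5 make up a five-membered ring, and the formal charges on N6 and O5 are gone.

The structures are the gas-phase ones throughout, and a solvent model is laid on them in single-point calculations; each barrier stands above the separated molecules; the level is B3LYP-D3(BJ)/def2-SVP throughout, and the kind of energy is electronic. The barrier of this step is 3.5 kcal/mol in the gas phase, 4.5 kcal/mol in a conductor-like polarizable continuum model of acetonitrile, a shift of +1.0 kcal/mol with the change of medium. Among the steps counted for the class, 285 in all, this change of medium moves the barrier by +2.0 kcal/mol in the median; +1.1 kcal/mol to +2.9 kcal/mol covers eight of ten steps; this step is one of the counted; it lies below that span. Should a further step of the class come up, add 2.0 kcal/mol to the value in the gas phase, and the result estimates that step's barrier in the conductor-like model of acetonitrile, the margin being 0.9 kcal/mol, the span's greatest distance from the median; the margin is as wide as the shift scatters in the class and says nothing of a model's accuracy. On the present step 3.5 kcal/mol plus 2.0 kcal/mol comes out at 5.5 kcal/mol, while the conductor-like model of acetonitrile gives 4.5 kcal/mol, so that 1.0 kcal/mol lies between the two, outside the margin; with nothing added the gap would be the same, 1.0 kcal/mol.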